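Question: how high is the barrier of `N/[N:2]=[C:6](\N)[C:7](=[O:5])[NH:3]N>>N[N:2]([C:6](N)=[C:7]=[O:5])[NH:3]N`, estimated from its class of reactions before the case itself is treated, and how does the estimate stand beside the calculation?

Answer. Two bonds decide what this reaction is, and both can be read from the drawings. In the reactant `N/[N:2]=[C:6](\N)[C:7](=[O:5])[NH:3]N`, N3 is bonded to C7, the carbon that carries O5. C7 is joined to C6, and C6 is drawn with a double bond to N2. In the product `N[N:2]([C:6](N)=[C:7]=[O:5])[NH:3]N`, N3 sits on N2. N3-N2 forms. N3-C7 breaks. The nitrogen N3, which keeps its own amino group, has moved from C7 across C6 to N2. In the drawings C6-N2 drops to a single bond, C7-C6 rises to a double bond, and C7 is left with only C6 and O5 as neighbours. At the transition state N2, N3, C6 and C7 form a ring of four atoms, and O5 lies outside it. Which other reactions change the same bonds?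

What makes these reactions one class: N3-N2 forms, N3-C7 breaks, and C7-C6 and C7-O5 and C6-N2 change their bond order; one reactant molecule; the RGD1 data set, computed anew at B3LYP-D3(BJ)/def2-SVP. Nothing else is shared by rule. The numbers of the class are counted over 43 of the reactions of this class from the RGD1 data set that we have computed anew, each with a path of our own that joins its two ends.

The geometry comes before the energies. How long are the two bonds at the saddle points of the class? For the forming bond the spread runs from a 10th-percentile N3-N2 length of 1.71 Å at the transition states of the class to a 90th-percentile N3-N2 length of 1.94 Å. For the breaking bond the class has a median N3-C7 length of 1.57 Å and a 90th-percentile N3-C7 length of 1.95 Å. What does this say for the present case? For the forming bond, the class card's estimate of 1.81 Å for N3-N2 at the transition state, made without this reaction, came out 0.04 Å too long. For the breaking bond, the class card's estimate of 1.57 Å for N3-C7 at the transition state, made without this reaction, came out 0.02 Å too short. The optimised saddle point of this reaction has N3-N2 at 1.77 Å and N3-C7 at 1.59 Å at the transition state. As for its place along the path, this is a central transition state.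

Now the energies, and with them a convention: barriers are counted from the minimum at the reactant end of the path; unless something else is named they are given in electronic energy, in the gas phase, at ωB97M-V/def2-TZVP//B3LYP-D3(BJ)/def2-SVP. The anchor is the middle of the class, a median barrier of the class of 86.4 kcal/mol in electronic energy above the minimum at the reactant end of the path. Toward the upper end of the spread stands a 90th-percentile barrier of the class of 97.6 kcal/mol. What does the class card say for this reaction when the reaction itself is kept out of the count? Here the class card's estimate of 86.5 kcal/mol for the barrier in electronic energy above the minimum at the reactant end of the path at ωB97M-V/def2-TZVP//B3LYP-D3(BJ)/def2-SVP in the gas phase, made without this reaction, came out 1.3 kcal/mol too high. How reliable is an estimate of this sort over the counted reactions? The check gives a mean absolute error of 9.7 kcal/mol for the card's own estimate of the barrier in electronic energy (the median of the other members), each member left out in turn. The case's own energies remain. Between the two ends of the path the calculation finds a reaction energy of 69.1 kcal/mol in electronic energy between the minima at the two ends of the path at ωB97M-V/def2-TZVP//B3LYP-D3(BJ)/def2-SVP in the gas phase. For the climb from `N/N=C(\N)C(=O)NN` to the saddle point, the computed result is a barrier of 85.2 kcal/mol in electronic energy above the minimum at the reactant end of the path at ωB97M-V/def2-TZVP//B3LYP-D3(BJ)/def2-SVP in the gas phase.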